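Every bond and every ring stands unchanged on both sides of the step in the two cases taken up here, and the start and the end of each carry one drawing. The step, each time, is a turn around the bond between two aromatic rings, through the flat form. The first case is `C1([NH:8][c:5]2n3cc(ccc3[n:9][c:2]2-[c:4]2[cH:7]ccc[c:6]2[Cl:1])Br)CCCCC1`, molecule A, in which C4-C2 joins a chlorophenyl ring to the five-membered ring of a fused pair, whose six-membered partner carries a bromine atom. The second is `C(/N(C)C)=[N:11]\[c:10]1c(C=O)c(-c2ccccc2)[n:16][n:13]1-[c:15]1[cH:14]ccc[c:17]1Cl`, molecule B, in which N13-C15 joins a chlorophenyl ring to a five-membered ring with two adjacent nitrogen atoms, and that ring also carries an aldehyde group and a phenyl ring. The origin of both geometries and energies is OrbMol v2, which is a neural network potential. The two axes are alike in what they link: a benzene ring with one chlorine substituent on one side, a five-membered ring containing nitrogen on the other. They differ at the five-membered end, where the axis starts from carbon C2 in molecule A and from ring nitrogen N13 in molecule B. They differ also in the groups further out, a cyclohexylamino group in molecule A and, in molecule B, a chain running from N11 through one carbon to a dimethylamino group.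

Molecule A comes first. Of the four atoms beside the axis of molecule A, C6 bears a chlorine, C7 bears a hydrogen, C5 bears a nitrogen substituent and N9 is bare. In the flat form of molecule A C6 lines up with N9, and C7 with C5. The geometry along the path reads as follows. The angle between the two ring planes of molecule A reads 8° at the saddle, against about 55° before the turn and about 60° after the turn. The torsion C6-C4-C2-C5 of molecule A measures -172° at the saddle. Where C6 of molecule A passes N9, Cl1···N9 closes to 2.91 Å at the saddle point. Where C7 of molecule A passes C5, the nearest approach is H7···N8 at 2.24 Å. C4-C2 of molecule A goes from 1.47 Å before the turn to 1.48 Å in the transition state and to 1.47 Å after the turn. The angle C7-C4-C2 of molecule A goes from 119° before the turn to 119° in the transition state and to 120° after the turn. The two contacts lie on opposite edges of the molecule, one involving the chlorine and the other a hydrogen. The potential was built to copy ωB97M-V with def2-TZVPD. The energies come from the same treatment as the geometries. Barriers start from the first minimum, in gas-phase electronic energy. This passage carries a 5.6 kcal/mol barrier for molecule A. One starting conformer of each molecule was followed. The path then descends into the second minimum. The end of molecule A lies at 0.7 kcal/mol against the start, which counts as level.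

Molecule B goes through the same kind of motion about its carbon-nitrogen axis. Around N13-C15 of molecule B, N16 is bare, C10 bears a nitrogen substituent, C14 bears a hydrogen and C17 bears a chlorine. Going through the plane brings C10 of molecule B past C14 and N16 past C17. The angle between the two ring planes of molecule B moves from about 65° through 1° at the transition state to about 65°. On the edge where C10 of molecule B faces C14, the closest contact at the transition state is N11···H14 at 2.06 Å. N11-C10 of molecule B turns as well on the way. That bond carries the whole chain at C10 with it. The end of molecule B lies at 0.7 kcal/mol against the start, which counts as level. The second path runs over an 11.3 kcal/mol barrier for molecule B. Molecule A passes over a barrier 5.7 kcal/mol lower than that of molecule B. Set side by side, the two axes carry different atoms and different neighbours. These are different molecules, so a gap in barrier need not come from the axis alone. The comparison rests on the saddle points located for these two turns. A single way over the top was found for each molecule, and others may exist.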